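`FC(F)(F)/[CH:4]=[CH:8]/[CH:5]=[CH2:3].NC(=O)[CH:9]=[CH2:7]`

Six atoms make the ring in which the bonds change: C3, C5, C8 and C4 from the diene `FC(F)(F)/[CH:4]=[CH:8]/[CH:5]=[CH2:3]`, C9 and C7 from `NC(=O)[CH:9]=[CH2:7]`. I fix the ends now. C4 carries the trifluoromethyl group. C3 is a methylene end. C9 carries the amide group. C7 is a methylene end. Some changes belong to every route from these two molecules. C5-C8 rises to a double bond. C3-C5 drops to a single bond. C8-C4 drops to a single bond. C9-C7 drops to a single bond.

Two bonds form, and I see two ways to pair the ends. In the meta pairing, C3-C9 forms and C4-C7 forms. One route of this kind is `FC(F)(F)/[CH:4]=[CH:8]/[CH:5]=[CH2:3].NC(=O)[CH:9]=[CH2:7]>>NC(=O)[C@H:9]1[CH2:3][CH:5]=[CH:8][C@H:4](C(F)(F)F)[CH2:7]1`. In the ortho pairing, C3-C7 forms and C4-C9 forms, joining the two substituted carbons. Each pairing goes by two names, exo and endo, with the same bonds under both names. That makes four paths from one pair of starting structures. Exo meta ends in `NC(=O)[C@H]1CC=C[C@H](C(F)(F)F)C1`, endo ortho in `NC(=O)[C@@H]1CCC=C[C@@H]1C(F)(F)F`, endo meta in `NC(=O)[C@H]1CC=C[C@@H](C(F)(F)F)C1` and exo ortho in `NC(=O)[C@@H]1CCC=C[C@H]1C(F)(F)F`.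

I settle my terms before I measure any bond: by bond order is meant the Wiberg bond order in the IAO basis, by charge the IAO charge, at B3LYP-D3(BJ)/def2-SVP. Now the open questions. How far have the new bonds come on each path? What barrier does each path show? Can the four be told apart at all? Energies are given in electronic energy at ωB97M-V/def2-TZVP//B3LYP-D3(BJ)/def2-SVP in the gas phase, unless something else is named, and a barrier is counted from the separated molecules.

I start with exo meta, watching C3-C9 and C4-C7. The two forming bonds have made 35% of their change in bond order on average at the transition state of the exo meta path. This path has a barrier of 16.8 kcal/mol in electronic energy above the separated molecules at ωB97M-V/def2-TZVP//B3LYP-D3(BJ)/def2-SVP in the gas phase on the exo meta path.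

Now endo ortho, with C3-C7 and C4-C9 as the new bonds. The two forming bonds have made 36% of their change in bond order on average at the transition state of the endo ortho path. The calculation assigns this path a barrier of 15.7 kcal/mol in electronic energy above the separated molecules at ωB97M-V/def2-TZVP//B3LYP-D3(BJ)/def2-SVP in the gas phase on the endo ortho path.

Endo meta makes the bonds of exo meta under the other name. The two forming bonds have made 35% of their change in bond order on average at the transition state of the endo meta path. Here I find a barrier of 17.2 kcal/mol in electronic energy above the separated molecules at ωB97M-V/def2-TZVP//B3LYP-D3(BJ)/def2-SVP in the gas phase on the endo meta path.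

Exo ortho makes the bonds of endo ortho. The two forming bonds have made 36% of their change in bond order on average at the transition state of the exo ortho path. This path shows a barrier of 16.5 kcal/mol in electronic energy above the separated molecules at ωB97M-V/def2-TZVP//B3LYP-D3(BJ)/def2-SVP in the gas phase on the exo ortho path.

I set the two ortho paths beside each other. The barrier in electronic energy above the separated molecules at ωB97M-V/def2-TZVP//B3LYP-D3(BJ)/def2-SVP in the gas phase of the endo ortho path and that of the exo ortho path lie 0.8 kcal/mol apart, which counts as about the same. The endo ortho path and the exo ortho path lie too close to name a winner. Next I hold the two endo paths against each other. From the endo meta path to the endo ortho path the barrier in electronic energy above the separated molecules at ωB97M-V/def2-TZVP//B3LYP-D3(BJ)/def2-SVP in the gas phase goes down by 1.5 kcal/mol, from 17.2 kcal/mol to 15.7 kcal/mol. Now exo meta and endo ortho. From the exo meta path to the endo ortho path the barrier in electronic energy above the separated molecules at ωB97M-V/def2-TZVP//B3LYP-D3(BJ)/def2-SVP in the gas phase goes down by 1.1 kcal/mol, from 16.8 kcal/mol to 15.7 kcal/mol. Then the two exo paths. The barrier in electronic energy above the separated molecules at ωB97M-V/def2-TZVP//B3LYP-D3(BJ)/def2-SVP in the gas phase on the exo meta path, 16.8 kcal/mol, and that on the exo ortho path, 16.5 kcal/mol, are about the same. Across all four I read a range of 1.5 kcal/mol between the lowest and the highest value of the barrier in electronic energy above the separated molecules at ωB97M-V/def2-TZVP//B3LYP-D3(BJ)/def2-SVP in the gas phase in the series.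

I turn to the transition states themselves. Where do they stand along the paths? The transition state is early in all four paths. How evenly do the two new bonds share the change? In rising order of the synchronicity at the transition state: the exo ortho path, 0.77, and the endo ortho path, 0.78, about the same; the exo meta path, 0.86, and the endo meta path, 0.87, about the same. On exo ortho, which of C3-C7 and C4-C9 has come further? C3-C7 is further along than C4-C9 at the transition state of the exo ortho path.

I look at one atom next, C4, the carbon with the trifluoromethyl group. The meta paths have -0.17 e on C4 at the transition state of the exo meta path and -0.18 e on C4 at the transition state of the endo meta path. The ortho paths have -0.20 e on C4 at the transition state of the exo ortho path and -0.20 e on C4 at the transition state of the endo ortho path.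

One question remains, and it concerns the four products. What does each path release on reaching its ring? In rising order of the reaction energy in electronic energy between the separate, relaxed molecules of the two sides at ωB97M-V/def2-TZVP//B3LYP-D3(BJ)/def2-SVP in the gas phase: the exo meta path, -49.1 kcal/mol, and the exo ortho path, -49.0 kcal/mol, and the endo meta path, -48.6 kcal/mol, about the same; the endo ortho path, -45.7 kcal/mol.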